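How does this ring give up its two nitrogen atoms, and how high is the climb on the way?

Let us begin with the drawing and read off which groups sit where: `C[C@@H:9]1[N:1]=[N:5][CH2:2][CH:3]=[C:8]1Oc1ccccc1>>C/[CH:9]=[C:8](/Oc1ccccc1)[CH:3]=[CH2:2].[N:1]#[N:5]`. Take your time with it; everything later rests on it.

The reactant is a six-membered ring. N1 and N5 stand side by side in it, joined by a double bond. C9 is bonded to N1 and carries a methyl group. C2 is bonded to N5 and is a bare methylene with no substituent. Next to C9 stands C8, which carries the phenoxy group and is joined by a double bond to C3. C3 carries one hydrogen and is bonded to C2.

The step drawn here, read from left to right, is a retro-Diels-Alder loss of dinitrogen from a 3,6-dihydropyridazine to a diene.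

Now sort the bonds. Two bonds break, C9-N1 and C2-N5. C9-C8 rises to a double bond, and C3-C2 rises to a double bond. C8-C3 drops to a single bond. N5-N1 rises to a triple bond in the dinitrogen that leaves. What leaves the ring is `N#N`, and what stays behind is the diene `[CH2:2]=[CH:3]/[C:8](=[CH:9]\C)Oc1ccccc1`. In that diene, C2 is the methylene end with C3 next to it, C8 still carries the phenoxy group, and C9 still carries its methyl group. None of the bonds inside the phenoxy group changes in this step.

Suppose we ask what one would expect from the structures alone. The forecaster reasoned that dinitrogen and a conjugated diene on the product side would make the step strongly exothermic. It concluded that the transition state would sit early, with the ring still recognisably intact. The forecaster thought that the developing conjugation would aid the concerted shift of electrons. It guessed a figure for the barrier from that picture.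

The forecaster argued that the two breaking bonds would differ. It reasoned that the methyl group on C9 and the phenoxy oxygen on C8 would stabilise the emerging C9-C8 double bond. That should let C9-N1 run ahead, while C2-N5 at the unsubstituted methylene would lag behind. The forecaster pictured the two motions as closely coupled. It expected a single-stage path, one continuous descent from the transition state with no pause.

Now let us turn to the calculation and walk along the path from the reactant end. Two conventions come along with us. The level is B3LYP-D3(BJ)/def2-SVP in the gas phase and the energies are given in electronic energy, unless something else is named; a barrier is counted from the minimum at the reactant end of the path. The charges are IAO charges and the bond orders are of Wiberg's kind, in the IAO basis.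

The thing to watch is the pair of carbon-nitrogen bonds that keep the nitrogen atoms in the ring: at 2% of the stretch of the path in which the bonds change the electronic energy at B3LYP-D3(BJ)/def2-SVP in the gas phase is 3.0 kcal/mol above the minimum at the reactant end of the path, with C9-N1 at 1.59 Å (bond order 0.87), C2-N5 at 1.55 Å (0.91).

Where along this stretch does the top of the climb lie? The transition state comes at 30% of the stretch of the path in which the bonds change. As for its position, the blind forecast that the transition state would be early does not hold: judged by how far the bond changes have come, the transition state is central.

How high is that top? Crossing it takes a barrier of 11.1 kcal/mol in electronic energy above the minimum at the reactant end of the path at B3LYP-D3(BJ)/def2-SVP in the gas phase, set beside a barrier of 14.6 kcal/mol in electronic energy above the minimum at the reactant end of the path at ωB97M-V/def2-TZVP//B3LYP-D3(BJ)/def2-SVP in the gas phase. The blind forecast of 29.0 kcal/mol for the barrier in electronic energy above the minimum at the reactant end of the path at B3LYP-D3(BJ)/def2-SVP in the gas phase came out 17.9 kcal/mol too high.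

Do the two bonds go one after the other, or do they move as a pair? Follow each of them to the middle of its change. C9-N1 reaches half of its change at 36% of the stretch of the path in which the bonds change, and C2-N5 reaches half of its change at 36% of that stretch. Now take the saddle point itself: at the transition state, C9-N1 and C2-N5 are about equally far along. On the sequence, the blind forecast that C9-N1 would change before C2-N5 along the path does not hold: along the path C9-N1 and C2-N5 change together.

One question on the shape of the path remains, and that is how many stages it has. The forecast that the path would run in one stage holds: the path runs in one stage.

Now go past the top of the climb and take the same pair of bonds once more. At 75% of the stretch of the path in which the bonds change the electronic energy at B3LYP-D3(BJ)/def2-SVP in the gas phase is 8.1 kcal/mol below the minimum at the reactant end of the path, with C9-N1 at 2.30 Å (bond order 0.12), C2-N5 at 2.32 Å (0.11). The point at 75% of that stretch is not the path's end: its energy stands 24.2 kcal/mol above the minimum at the product end of the path. The step has a reaction energy in electronic energy between the minima at the two ends of the path at B3LYP-D3(BJ)/def2-SVP in the gas phase that comes to -32.3 kcal/mol.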